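The reaction as drawn, `C[CH2:5]CC(O)[C:9](N)=[O:7]>>C[CH:5]1CC(O)[C:9]1(N)[OH:7]`, has a carbonyl carbon bearing an amino group at one end of an open chain and a methyl group at the other. This step is classed by the bonds that change in it: a carbon-carbon bond forms, a hydrogen-oxygen bond forms, a carbon-hydrogen bond breaks and a carbon-oxygen double bond becomes a single bond; the other members are steps that start from one molecule, taken from two public data sets and computed anew, that share this pattern. For the class it counts which bonds change and which of them share an atom, nothing else in the molecule; no member has more than 10 non-hydrogen atoms. The reactant is a primary amide on an open chain of five carbons. C9 is its carbonyl carbon: it carries O7 as the carbonyl oxygen, the amino group, and a neighbouring carbon that bears a hydroxyl group and one hydrogen. Next along the chain stands a methylene carbon, and beyond it C5, a second methylene carbon that bears H5, one further hydrogen and the terminal methyl group. Three bonds of the chain separate C5 from C9. In this one step the C5-H5 bond breaks, and H5 ends on O7 in a new O7-H5 bond. A new C5-C9 bond forms, and C9-O7 drops to a single bond. At the saddle point C5, H5, O7 and C9 form a ring of four atoms. The product is a cyclobutane, a ring of four carbons. In it the amide carbonyl is gone: C9 bears the amino group and a hydroxyl group whose oxygen is O7, and C5 bears the methyl group and one hydrogen. B3LYP-D3(BJ)/def2-SVP, gas phase, for energies, geometries and harmonic frequencies alike; in this class one molecule passes through the saddle point, and both barriers count from the minimum at the reactant end of the path. A barrier with zero-point energy is the electronic barrier plus the change in the energy that vibrations retain at absolute zero. A correction of -3.3 kcal/mol leads from this step's barrier of 83.6 kcal/mol in electronic energy to 80.3 kcal/mol with zero-point energy. In the 96 steps counted for this class the median correction is -3.5 kcal/mol, four in five from -4.5 kcal/mol to -2.6 kcal/mol; this step's correction lies inside that range. With only the electronic barrier of a further step in hand: take off 3.5 kcal/mol, keep 1.0 kcal/mol as margin; at least four of five counted steps lay inside. 83.6 kcal/mol less 3.5 kcal/mol leaves 80.1 kcal/mol; computed: 80.3 kcal/mol; the gap, 0.2 kcal/mol, lies inside the margin.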